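In `OC[C:6](=[CH2:1])[CH2:9][CH2:7][C:8](CO)=[CH2:5]` each of the two inner alkene carbons, C6 and C8, carries a hydroxymethyl group. Each is double-bonded to a methylene end, C1 on C6 and C5 on C8. The two remaining ring members, C9 and C7, are the methylene groups that link the two alkene units.

Which bonds must change? C1-C5 forms and C9-C7 breaks. C1-C6 and C8-C5 drop to single bonds, while C6-C9 and C7-C8 rise to double bonds. The reacting atoms form a ring of six atoms at the transition state, and its shape is a boat. The product `C=C(CO)CCC(=C)CO` is drawn as the same compound as the reactant.

What would one expect from the structures alone? The forecaster reasoned that identical compounds on both sides should leave no energy difference between them. It reasoned that a boat should cost more than a chair, since the ends of the two three-carbon units would be eclipsed and the filled orbitals on the central carbons would repel. The forecaster thought that the hydroxymethyl groups would be pushed toward one another across the ring, and it thought that a weak contact between the two hydroxyl groups might offset this in part. The forecaster judged that these groups should do little electronically to the barrier.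

How high is the saddle point? For everything below, the level is ωB97M-V/def2-TZVP//B3LYP-D3(BJ)/def2-SVP in the gas phase and the energies are given in electronic energy, unless something else is named; a barrier is counted from the reactant at its lowest located minimum. The calculation finds a barrier in electronic energy above the reactant at its lowest located minimum at ωB97M-V/def2-TZVP//B3LYP-D3(BJ)/def2-SVP in the gas phase that comes to 46.5 kcal/mol. As to this height, the blind forecast of 44.0 kcal/mol for the barrier in electronic energy above the reactant at its lowest located minimum at ωB97M-V/def2-TZVP//B3LYP-D3(BJ)/def2-SVP in the gas phase lies 2.5 kcal/mol under the calculated value. The blind forecast of 0.0 kcal/mol for the reaction energy in electronic energy between the separate, relaxed molecules of the two sides at ωB97M-V/def2-TZVP//B3LYP-D3(BJ)/def2-SVP in the gas phase lies 0.2 kcal/mol over the calculated value and counts as a hit.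

What does the same saddle point cost in the other kinds of energy? With the vibrations counted, going from electronic energy to electronic energy with zero-point energy at B3LYP-D3(BJ)/def2-SVP in the gas phase lowers the barrier, counted from the reactant at its lowest located minimum, by 2.1 kcal/mol. The next kind appears as a barrier in enthalpy above the reactant at its lowest located minimum at ωB97M-V/def2-TZVP//B3LYP-D3(BJ)/def2-SVP in the gas phase that comes to 44.2 kcal/mol. Beyond that comes a barrier in free energy (harmonic, 1 atm) above the reactant at its lowest located minimum at ωB97M-V/def2-TZVP//B3LYP-D3(BJ)/def2-SVP in the gas phase that comes to 45.0 kcal/mol. With the other treatment of the low modes the optimised structures yield a barrier in free energy (low modes after Grimme, 1 atm) above the reactant at its lowest located minimum at ωB97M-V/def2-TZVP//B3LYP-D3(BJ)/def2-SVP in the gas phase that comes to 44.8 kcal/mol.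

The standard state of a free energy names the reference concentration or pressure at which every species is counted, and for dissolved species the usual choice is a fixed molar concentration. With that choice the step has a barrier in free energy (harmonic, 1 M) above the reactant at its lowest located minimum at ωB97M-V/def2-TZVP//B3LYP-D3(BJ)/def2-SVP in the gas phase that comes to 45.0 kcal/mol.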